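Notes to self, starting from the drawing: `O=c1o[cH:4][cH:1][cH:7][cH:3]1.O=[N+]([O-])/[CH:2]=[CH:8]/C(F)(F)F>>O=C1O[C@H:4]2[CH:1]=[CH:7][C@@H:3]1[C@@H:8](C(F)(F)F)[C@@H:2]2[N+](=O)[O-]`. In the ring partner, C4 carries the ring oxygen and C3 sits next to the carbonyl carbon. The carbonyl carbon and the ring oxygen link C3 to C4, and that ester link stays in the product as a bridge. In the alkene, C2 carries the nitro group and C8 carries the trifluoromethyl group. So the nitro-bearing carbon ends up bonded to the oxygen-bearing ring carbon.

Now the bonds as drawn. C3-C8 forms and C4-C2 forms. C8-C2 drops to a single bond. In the ring, C3-C7 and C1-C4 drop to single bonds, and C1-C7 rises to a double bond.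

As drawn, from left to right, this step is a Diels-Alder reaction of a 2-pyrone with an alkene.

What would one guess from this alone? The forecaster reasoned that the withdrawing carbonyl on the diene would make the climb harder. It thought the partial delocalisation of the ring would cost energy as well. It expected the trifluoromethyl group at C8 to add to the barrier. The forecaster expected a barrier that was clearly raised yet still passable.

For the overall energy, one would expect two pi bonds traded for two sigma bonds to pay off. The forecaster reasoned that the lost ring delocalisation and the bicyclic bridge would take back part of that gain. It expected a clear but reduced release of energy.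

So how high is the saddle point? For everything below, unless something else is named, an energy here is an electronic energy at ωB97M-V/def2-TZVP on geometries from B3LYP-D3(BJ)/def2-SVP in the gas phase and a barrier is counted from the separated molecules. The calculation places the saddle point at a 15.5 kcal/mol barrier at ωB97M-V/def2-TZVP//B3LYP-D3(BJ)/def2-SVP in the gas phase, in electronic energy, above the separated molecules. As to the height, the blind forecast of 22.0 kcal/mol for the barrier in electronic energy above the separated molecules at ωB97M-V/def2-TZVP//B3LYP-D3(BJ)/def2-SVP in the gas phase proved 6.5 kcal/mol too high.

Now I walk through the kinds of energy, starting from that electronic value. Zero-point energy comes in first and gives a 16.9 kcal/mol barrier at ωB97M-V/def2-TZVP//B3LYP-D3(BJ)/def2-SVP in the gas phase, in electronic energy with zero-point energy, above the separated molecules.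

The enthalpy of activation is the enthalpy of the saddle point minus that of the separated molecules, so it holds the electronic energy, the zero-point and thermal energy, and the pressure-volume term. The next stop is a 16.1 kcal/mol barrier at ωB97M-V/def2-TZVP//B3LYP-D3(BJ)/def2-SVP in the gas phase, in enthalpy, above the separated molecules. At B3LYP-D3(BJ)/def2-SVP in the gas phase, enthalpy in place of electronic energy moves the barrier, counted from the separated molecules, by 0.6 kcal/mol: the two values count as about the same.

Free energy is next, and here the saddle point stands at a 31.4 kcal/mol barrier at ωB97M-V/def2-TZVP//B3LYP-D3(BJ)/def2-SVP in the gas phase, in free energy (harmonic, 1 atm), above the separated molecules. At B3LYP-D3(BJ)/def2-SVP in the gas phase, free energy (harmonic, 1 atm) in place of electronic energy raises the barrier, counted from the separated molecules, by 15.9 kcal/mol.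

The low modes are the remaining knob on the vibrational side. Their treatment after Grimme yields a 31.6 kcal/mol barrier at ωB97M-V/def2-TZVP//B3LYP-D3(BJ)/def2-SVP in the gas phase, in free energy (low modes after Grimme, 1 atm), above the separated molecules.

The standard state is the last thing to vary. The harmonic treatment then gives a 29.5 kcal/mol barrier at ωB97M-V/def2-TZVP//B3LYP-D3(BJ)/def2-SVP in the gas phase, in free energy (harmonic, 1 M), above the separated molecules. The Grimme treatment gives a 29.7 kcal/mol barrier at ωB97M-V/def2-TZVP//B3LYP-D3(BJ)/def2-SVP in the gas phase, in free energy (low modes after Grimme, 1 M), above the separated molecules.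

Last question: where does the step lead? The path ends at a -28.7 kcal/mol reaction energy at ωB97M-V/def2-TZVP//B3LYP-D3(BJ)/def2-SVP in the gas phase, in electronic energy, between the minima at the two ends of the path. The geometry method gives a -22.3 kcal/mol reaction energy at B3LYP-D3(BJ)/def2-SVP in the gas phase, in electronic energy, between the minima at the two ends of the path. The relaxed molecules show a -34.6 kcal/mol reaction energy at ωB97M-V/def2-TZVP//B3LYP-D3(BJ)/def2-SVP in the gas phase, in electronic energy, between the separate, relaxed molecules of the two sides. The blind forecast of -19.0 kcal/mol for the reaction energy in electronic energy between the separate, relaxed molecules of the two sides at ωB97M-V/def2-TZVP//B3LYP-D3(BJ)/def2-SVP in the gas phase proved 15.6 kcal/mol too high.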